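`C1CC([C:3]([C:5]2=[C:9]([CH3:1])CCC2)=[O:6])C1>>C1CC(/[C:3](=[C:5]2\CCC[C:9]2=[CH2:1])[OH:6])C1`

`Fc1cccc([C:3]([C:5]2=[C:9]([CH3:1])CCC2)=[O:6])c1>>Fc1cccc(/[C:3](=[C:5]2\CCC[C:9]2=[CH2:1])[OH:6])c1`

The two reactions shown share their class: either one, taken from left to right as drawn, is a [1,5] sigmatropic shift of hydrogen from a methyl group, cis to the carbonyl group, to the oxygen of an enone or enal, giving a dienol.

Both reactions are built on one frame: a five-membered carbon ring in which C5 and C9 are joined by a double bond, with methyl carbon C1 on C9 and carbonyl carbon C3 on C5, and O6 double-bonded to C3. That frame is the left-hand side for the cyclobutyl member and for the 3-fluorophenyl member alike. On the right-hand side each member has a dienol: C1 is a terminal methylene carbon on C9, C3 carries a hydroxyl group, and C3 is double-bonded to the ring carbon C5.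

Bond changes, identical in both members: H1-O6 forms and H1-C1 breaks. C1-C9 rises to a double bond, and C5-C3 rises to a double bond. C9-C5 drops to a single bond, and C3-O6 drops to a single bond.

The changed group is the remaining substituent on C3, and it stands directly on that atom on both sides of each reaction. In the cyclobutyl member it is a saturated four-membered carbon ring, attached through one ring carbon. In the 3-fluorophenyl member it is a benzene ring, also attached through one ring carbon, which therefore sits next to C3. The fluorine is further off, on a ring carbon separated from the attachment carbon by one other ring carbon.

The reaction energies compared are electronic ones, for the gas phase; lower means more negative or less positive, and a lower member is named only where the two differ by more than 1.0 kcal/mol; at neither level is a structure relaxed again: reactants and products stand as optimised at B3LYP-D3(BJ)/def2-SVP; both reaction energies are defined alike: the difference between the reactant and the product, each at its lowest located minimum, with the left-hand side subtracted.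

At B3LYP-D3(BJ)/def2-SVP the cyclobutyl member shows a reaction energy of 13.6 kcal/mol, the 3-fluorophenyl member one of 12.1 kcal/mol, so that the 3-fluorophenyl member lies 1.5 kcal/mol lower.

The cyclobutyl member has a reaction energy of 13.1 kcal/mol at ωB97M-V/def2-TZVP, the 3-fluorophenyl member one of 12.8 kcal/mol: too close to call, the difference being 0.3 kcal/mol.

The difference, the 3-fluorophenyl member's reaction energy less the cyclobutyl member's, is what a formal exchange would cost or give: the 3-fluorophenyl member's reaction forwards together with the cyclobutyl member's backwards.

Putting ωB97M-V/def2-TZVP in place of B3LYP-D3(BJ)/def2-SVP shifts the cyclobutyl member's reaction energy by -0.5 kcal/mol and the 3-fluorophenyl member's by +0.7 kcal/mol: the difference goes from -1.5 kcal/mol to -0.3 kcal/mol, a change of 1.2 kcal/mol.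

The count for this class covers 148 pairs built from 120 reactions: the median sizes are 0.8 kcal/mol for the shift of a reaction energy and 0.6 kcal/mol for the change of a difference; in eight pairs out of ten the change stays at 1.2 kcal/mol or less; a lower member is named at B3LYP-D3(BJ)/def2-SVP in 89 pairs; at ωB97M-V/def2-TZVP that member stays lower in 65, gives way in 1, and the call is too close in 23; this pair is one of the pairs counted for the class.

If a further pair from the class is to be judged, take the difference as it stands at B3LYP-D3(BJ)/def2-SVP and use that value at ωB97M-V/def2-TZVP: eight pairs out of ten stay within 1.2 kcal/mol; of the 89 ranked pairs the ranking survives in 65; for a single reaction energy the median shift is 0.8 kcal/mol: above a difference's 0.6 kcal/mol, yet under twice that; agreement between the two settings is counted; the accuracy of either level is a separate matter.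

The rule, applied to this pair, misses by 1.2 kcal/mol, within the 1.2 kcal/mol allowed; and a ranking is possible at B3LYP-D3(BJ)/def2-SVP (the 3-fluorophenyl member lower) but not at ωB97M-V/def2-TZVP.

How often such an estimate holds was counted on some computed cases of the class; for further cases it may hold less often.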